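The question: in `C/[N:6]=[N+:5](\C)[N-:7]C(=O)C(F)(F)F.COC(=O)[CH:4]=[CH2:3]>>COC(=O)[C@H:4]1[N:6](C)[N:5](C)[N:7](C(=O)C(F)(F)F)[CH2:3]1`, which bonds have to be made and broken, what does each side of the step hold, and what stands at the reacting atoms?

Two bonds have to be made, N6-C4 and N7-C3, and none has to be broken outright. The double bonds N6-N5 and C4-C3 each drop to a single bond.

The step drawn here, read from left to right, is a 1,3-dipolar cycloaddition of an azimine to an alkene.

The left side holds two molecules. The azimine `C/[N:6]=[N+:5](\C)[N-:7]C(=O)C(F)(F)F` is an open chain of three nitrogens, with N5 in the middle and N6 and N7 at the ends. As drawn, N5 carries the formal positive charge and N7 the formal negative charge. Each of the three nitrogens bears one group: a methyl group on N6, a second methyl group on N5, and a trifluoroacetyl group on N7. The alkene `[CH2:3]=[CH:4]C(=O)OC` is methyl acrylate. Its C4 bears the methoxycarbonyl group and one hydrogen, and C3 is its methylene end.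

The right side holds one molecule, `COC(=O)[C@@H:4]1[CH2:3][N:7](C(=O)C(F)(F)F)[N:5](C)[N:6]1C`. Its ring has five atoms, three nitrogens in a row and two carbons. The formal charges of the left side are gone, and every bond of the ring is single as drawn. The methoxycarbonyl group stands on the ring carbon next to a methylated nitrogen, and the nitrogen with the trifluoroacetyl group stands next to the ring's methylene. C4 is a stereocentre in the product, and the drawing gives it one configuration.

Both reaction energies are differences between the separate, relaxed molecules of the two sides, product side less reactant side; geometries, harmonic frequencies and energies are all computed at B3LYP-D3(BJ)/def2-SVP in the gas phase; throughout this class two molecules become one. This step's reaction energy: -43.7 kcal/mol in electronic energy, -39.3 kcal/mol with zero-point energy; the correction is +4.4 kcal/mol. Joining two molecules into one turns part of their free motion into vibrations; each vibration holds zero-point energy even at absolute zero, and the product side carries more of that energy. For the 22,029 computed steps of whatever class in which two molecules become one, the largest with 28 non-hydrogen atoms, the median correction is +4.5 kcal/mol, four in five from +3.4 kcal/mol to +5.6 kcal/mol; without a class to go by, the estimate is the electronic reaction energy plus 4.5 kcal/mol, give or take 1.1 kcal/mol. That count is mostly of cycloadditions, though, and a whole class of any kind can lie outside its margin. The 232 steps counted for this class have their median correction at +4.6 kcal/mol, and four in five of the corrections lie between +4.2 kcal/mol and +5.1 kcal/mol; this step's own correction lies inside that range. With the class known, add 4.6 kcal/mol to a further step's electronic reaction energy to get the one with zero-point energy, with a margin of 0.5 kcal/mol, as far as that range reaches from the median; the two margins come from how far the corrections scatter; the error of the level itself is in neither. For this step the coarser estimate is -39.2 kcal/mol, the computed value -39.3 kcal/mol: 0.1 kcal/mol away, inside the coarser rule's margin of 1.1 kcal/mol. The class's rule on this step: -43.7 kcal/mol plus 4.6 kcal/mol gives -39.1 kcal/mol, 0.2 kcal/mol from the computed -39.3 kcal/mol, inside the class's margin of 0.5 kcal/mol; the nearer estimate is the coarser one.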